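On the left of `CC(=O)/[CH:6]=[S+:8]/[O-:7].C[C:2](C)=[CH:1]CC#N>>CC(=O)[C@H:6]1[S:8][O:7][C@H:1](CC#N)[C:2]1(C)C`, C6 of the sulfine carries a carbonyl group and a hydrogen, and it is bonded to S8, which is also bonded to O7. On the alkene, C2 carries two methyl groups, while C1 carries a hydrogen and a cyanomethyl group. As drawn, from left to right, this step is a 1,3-dipolar cycloaddition of a sulfine (a thiocarbonyl oxide) to an alkene. This sulfine has two forms, and this step starts from the one with the larger group on carbon across from the oxygen; its barrier and reaction energy count from that form alone.

Which bonds change between the two sides as drawn? Two bonds form: C6-C2 and O7-C1. C6-S8 drops to a single bond, and C2-C1 drops to a single bond.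

What shape does the saddle point take? In the calculation, the reacting atoms form a ring of five atoms there, and the structure is exo, with the carbonyl group on C6 s-trans to the reacting C6-S8 double bond. This saddle point and the minima on both sides were optimised at B3LYP-D3(BJ)/def2-SVP.

How high is the barrier on these structures, and what is the energy of the whole step? The setting, unless another is named: electronic energy, B3LYP-D3(BJ)/def2-SVP, the gas phase, with a barrier measured from the separated molecules. The calculation gives a barrier that comes to 6.6 kcal/mol in electronic energy above the separated molecules at B3LYP-D3(BJ)/def2-SVP in the gas phase. For the step from both reactants to the product, it gives a reaction energy that comes to -42.6 kcal/mol in electronic energy between the separate, relaxed molecules of the two sides at B3LYP-D3(BJ)/def2-SVP in the gas phase.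

How far do these numbers differ from level to level, with the structures left as they are? Take B3LYP-D3(BJ)/6-31G(d) as the next level. A single point on each structure yields a barrier that comes to 7.7 kcal/mol in electronic energy above the separated molecules at B3LYP-D3(BJ)/6-31G(d)//B3LYP-D3(BJ)/def2-SVP in the gas phase. The step as a whole comes out as a reaction energy that comes to -40.0 kcal/mol in electronic energy between the separate, relaxed molecules of the two sides at B3LYP-D3(BJ)/6-31G(d)//B3LYP-D3(BJ)/def2-SVP in the gas phase. Set against B3LYP-D3(BJ)/def2-SVP, B3LYP-D3(BJ)/6-31G(d)//B3LYP-D3(BJ)/def2-SVP raises the barrier, counted from the separated molecules, by 1.1 kcal/mol; both barriers are in electronic energy in the gas phase.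

What does the next basis set give, at B3LYP-D3(BJ)/def2-TZVP? Here the calculation arrives at a barrier that comes to 16.1 kcal/mol in electronic energy above the separated molecules at B3LYP-D3(BJ)/def2-TZVP//B3LYP-D3(BJ)/def2-SVP in the gas phase. For the whole step, this level yields a reaction energy that comes to -24.8 kcal/mol in electronic energy between the separate, relaxed molecules of the two sides at B3LYP-D3(BJ)/def2-TZVP//B3LYP-D3(BJ)/def2-SVP in the gas phase. Set against B3LYP-D3(BJ)/def2-SVP, B3LYP-D3(BJ)/def2-TZVP//B3LYP-D3(BJ)/def2-SVP raises the barrier, counted from the separated molecules, by 9.5 kcal/mol; both barriers are in electronic energy in the gas phase.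

What comes out at B3LYP/6-31G(d)? Single points on the same structures yield a barrier that comes to 21.8 kcal/mol in electronic energy above the separated molecules at B3LYP/6-31G(d)//B3LYP-D3(BJ)/def2-SVP in the gas phase. The whole step stands at a reaction energy that comes to -28.2 kcal/mol in electronic energy between the separate, relaxed molecules of the two sides at B3LYP/6-31G(d)//B3LYP-D3(BJ)/def2-SVP in the gas phase. Set against B3LYP-D3(BJ)/def2-SVP, B3LYP/6-31G(d)//B3LYP-D3(BJ)/def2-SVP raises the barrier, counted from the separated molecules, by 15.2 kcal/mol; both barriers are in electronic energy in the gas phase.

And at M06-2X/6-311+G(d,p), with another functional and another basis set? The calculation gives a barrier that comes to 11.3 kcal/mol in electronic energy above the separated molecules at M06-2X/6-311+G(d,p)//B3LYP-D3(BJ)/def2-SVP in the gas phase. For the whole step, the figure is a reaction energy that comes to -48.1 kcal/mol in electronic energy between the separate, relaxed molecules of the two sides at M06-2X/6-311+G(d,p)//B3LYP-D3(BJ)/def2-SVP in the gas phase. Set against B3LYP-D3(BJ)/def2-SVP, M06-2X/6-311+G(d,p)//B3LYP-D3(BJ)/def2-SVP raises the barrier, counted from the separated molecules, by 4.7 kcal/mol; both barriers are in electronic energy in the gas phase. Outside that comparison, for steps of this kind the more reliable ωB97M-V/def2-TZVP puts the reaction energy about 12 kcal/mol higher than M06-2X/6-311+G(d,p) does, which would make it about -36 kcal/mol for this step. ωB97M-V/def2-TZVP also gives this step a barrier of 19.4 kcal/mol.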